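Student: Take `C[N:2]=[CH2:7].C[CH2:9][CH2:3]N>>C/[CH:9]=[CH:3]\N.C[NH:2][CH3:7]`: how far does its barrier move between two kinds of calculation, and what do I allow for on a next step like it?

Tutor: Two bonds have to be made here, C7-H9 and N2-H3, and two have to be broken, H9-C9 and H3-C3. The steps classed with this one are steps that start from two molecules, taken from a public data set and computed anew; they share one pattern of bonds with it: a carbon-hydrogen bond forms, a hydrogen-nitrogen bond forms, two carbon-hydrogen bonds break, a carbon-carbon single bond becomes a double bond and a carbon-nitrogen double bond becomes a single bond. The sorting looks at the changing bonds and at which of them share an atom, at nothing beyond in the molecules; the members hold up to 9 non-hydrogen atoms.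

Now the two molecules. One, `[CH2:7]=[N:2]C`, is an imine: C7 is a methylene end double-bonded to N2, and N2 carries a methyl group and no hydrogen. The other, `C[CH2:9][CH2:3]N`, is propylamine. Its C3 is the chain end, bearing the amino group and two hydrogens, H3 among them; its C9 is the middle carbon, bearing two hydrogens, H9 among them, and the terminal methyl group. Both transferred hydrogens leave the amine and land on the imine: H9 on its carbon, H3 on its nitrogen. At the saddle point N2, C7, H9, C9, C3 and H3 form a ring of six atoms. C3-C9 rises to a double bond and C7-N2 drops to a single bond. The new double bond stands in `C/[CH:9]=[CH:3]\N`, where C3 bears the amino group and one hydrogen, and C9 the methyl group and one hydrogen. In `C[NH:2][CH3:7]`, dimethylamine, N2 now bears the former H3, and C7 is a methyl carbon holding the former H9.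

Both barriers are electronic energies in the gas phase, counted from the separated molecules, on geometries from B3LYP-D3(BJ)/def2-SVP. This step's barrier is 39.7 kcal/mol at B3LYP-D3(BJ)/def2-SVP and 51.2 kcal/mol at ωB97M-V/def2-TZVP: it moves by +11.5 kcal/mol. The class's own record, 54 steps computed alike: a median move of +9.5 kcal/mol, eight of ten from +8.4 kcal/mol to +11.5 kcal/mol: this step lies at the upper edge of that span. The barrier at ωB97M-V/def2-TZVP of a next step computed alike is estimated by its barrier at B3LYP-D3(BJ)/def2-SVP with the class's median added, give or take 2.0 kcal/mol: eight of ten or more of the counted steps lay inside. On this step itself the barrier at B3LYP-D3(BJ)/def2-SVP lies 11.5 kcal/mol from the one at ωB97M-V/def2-TZVP; the median added brings it to 49.2 kcal/mol, 2.0 kcal/mol away: within the allowance. This step belongs to the 54 steps counted.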